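Let us start with what sits on the reacting atoms. In the diene `C[C:7]1=[CH:8][CH:4]=[CH:1]C1`, a five-membered carbocycle, C7 carries a methyl group while C1 carries only a hydrogen; C8 and C4 are the inner carbons, each with one hydrogen. Both C7 and C1 are also tied to the methylene carbon of that cycle. In the alkyne `[CH:2]#[C:5]C#N`, C5 bears the cyano group and C2 is the terminal carbon with its hydrogen. With labels the whole step is `C[C:7]1=[CH:8][CH:4]=[CH:1]C1.N#C[C:5]#[CH:2]>>C[C@:7]12C[C@H:1]([CH:4]=[CH:8]1)[CH:2]=[C:5]2C#N`.

Now we read the bonds. C7-C5 forms and C1-C2 forms, so the methyl-bearing carbon ends up joined to the cyano-bearing carbon. C7-C8 drops to a single bond, C4-C1 drops to a single bond, and C8-C4 rises to a double bond. In the triple bond of the alkyne, C5-C2 drops to a double bond. The product `C[C@:7]12[CH:8]=[CH:4][C@H:1]([CH:2]=[C:5]1C#N)C2` is bicyclic, with the methylene carbon as the bridge between C7 and C1. At the saddle point the reacting atoms form a ring of six atoms.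

We now need an energy, and a convention for it: barriers are counted from the separated molecules; unless something else is named they are given in electronic energy, in the gas phase, at B3LYP-D3(BJ)/def2-SVP. The saddle point and the minima on both sides were optimised at that level, and the other two levels are single points on those geometries.

How high is the barrier at each of the three levels? As the calculation has it, on the geometries optimised at B3LYP-D3(BJ)/def2-SVP, the saddle point's and those of the minima on both sides, the barrier in electronic energy above the separated molecules in the gas phase comes to 7.1 kcal/mol at B3LYP-D3(BJ)/def2-SVP, 14.7 kcal/mol at M06-2X/def2-TZVP and 7.2 kcal/mol at PBE0-D3(BJ)/def2-TZVP.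

And what does the step return once both new bonds are closed? At the geometry's own level we find a reaction energy of -38.2 kcal/mol in electronic energy between the separate, relaxed molecules of the two sides at B3LYP-D3(BJ)/def2-SVP in the gas phase. The next level on our board yields a reaction energy of -36.4 kcal/mol in electronic energy between the separate, relaxed molecules of the two sides at M06-2X/def2-TZVP//B3LYP-D3(BJ)/def2-SVP in the gas phase. The third single point comes out as a reaction energy of -43.9 kcal/mol in electronic energy between the separate, relaxed molecules of the two sides at PBE0-D3(BJ)/def2-TZVP//B3LYP-D3(BJ)/def2-SVP in the gas phase.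

What remains are the shifts of the barrier against the geometry's own level, taken in the same order. For the second level, going from B3LYP-D3(BJ)/def2-SVP to M06-2X/def2-TZVP//B3LYP-D3(BJ)/def2-SVP, in electronic energy in the gas phase, raises the barrier, counted from the separated molecules, by 7.6 kcal/mol. For the third, going from B3LYP-D3(BJ)/def2-SVP to PBE0-D3(BJ)/def2-TZVP//B3LYP-D3(BJ)/def2-SVP, in electronic energy in the gas phase, moves the barrier, counted from the separated molecules, by 0.1 kcal/mol, which counts as about the same.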